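`c1cncc([C:5]([CH:6]=[CH2:8])=[N+:1]=[N-:4])c1`

Start with what sits on the reacting atoms. C5 carries three groups: a pyridine ring, joined through a ring carbon one atom away from the ring nitrogen; the diazo group, with N1 bonded to C5 and N4 at the terminus; and a vinyl group. In that vinyl group the inner carbon C6 bears one hydrogen and the outer carbon C8 is a methylene end. C5 itself bears no hydrogen. N1 carries the formal positive charge and N4 the formal negative one. The reaction in question is `c1cncc([C:5]([CH:6]=[CH2:8])=[N+:1]=[N-:4])c1>>c1cncc([C:5]2=[CH:6][CH2:8][N:4]=[N:1]2)c1`.

As drawn, from left to right, this step is a 1,5-electrocyclisation of a vinyldiazo compound to a 3H-pyrazole.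

What has to change can be read from the two sides. N4 and C8 are the two ends of a five-atom chain, and in the reactant nothing links them. C8-N4 forms, and the chain closes on itself. C6-C5 rises to a double bond, and C8-C6 and C5-N1 each drop to a single bond. The formal charges on N1 and N4 are gone in the product, where N1 and N4 remain bonded to each other. The product holds a five-membered ring, and the pyridine ring stays on it as a substituent.

Where was the saddle point of this closure located? It and the minima on both sides were optimised at B3LYP-D3(BJ)/def2-SVP, and every other level in this text is a single point on those structures.

How high is the barrier, and how does its number differ from level to level? For all that comes next, barriers are counted from the reactant at its lowest located minimum; unless something else is named they are given in electronic energy, in the gas phase, at B3LYP-D3(BJ)/def2-SVP.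

What does each other level do to the barrier? Begin with the level that differs from the geometry's own in its basis set alone: set against B3LYP-D3(BJ)/def2-SVP, B3LYP-D3(BJ)/6-31G(d)//B3LYP-D3(BJ)/def2-SVP lowers the barrier, counted from the reactant at its lowest located minimum, by 1.9 kcal/mol, both in electronic energy in the gas phase. The next level changes functional and basis set at once: set against B3LYP-D3(BJ)/def2-SVP, M06-2X/def2-TZVP//B3LYP-D3(BJ)/def2-SVP raises the barrier, counted from the reactant at its lowest located minimum, by 3.9 kcal/mol, both in electronic energy in the gas phase. The level after that keeps the basis set of the geometry's own level and changes the functional: set against B3LYP-D3(BJ)/def2-SVP, PBE0-D3(BJ)/def2-SVP//B3LYP-D3(BJ)/def2-SVP moves the barrier, counted from the reactant at its lowest located minimum, by 0.0 kcal/mol, which counts as about the same, both in electronic energy in the gas phase. The remaining level again changes functional and basis set at once: set against B3LYP-D3(BJ)/def2-SVP, ωB97X-D/6-311+G(d,p)//B3LYP-D3(BJ)/def2-SVP raises the barrier, counted from the reactant at its lowest located minimum, by 1.6 kcal/mol, both in electronic energy in the gas phase.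

With the shifts settled, how high is the barrier itself at each level? With the saddle point and the minima on both sides kept as optimised at B3LYP-D3(BJ)/def2-SVP, the barrier in electronic energy above the reactant at its lowest located minimum in the gas phase comes to 23.9 kcal/mol at B3LYP-D3(BJ)/def2-SVP, 22.0 kcal/mol at B3LYP-D3(BJ)/6-31G(d), 27.8 kcal/mol at M06-2X/def2-TZVP, 23.9 kcal/mol at PBE0-D3(BJ)/def2-SVP and 25.5 kcal/mol at ωB97X-D/6-311+G(d,p).

What is the reaction energy at each of these levels? The geometry's own level comes with a -8.8 kcal/mol reaction energy in electronic energy between the separate, relaxed molecules of the two sides at B3LYP-D3(BJ)/def2-SVP in the gas phase. The level with the other basis set has a -12.5 kcal/mol reaction energy in electronic energy between the separate, relaxed molecules of the two sides at B3LYP-D3(BJ)/6-31G(d)//B3LYP-D3(BJ)/def2-SVP in the gas phase. Next stands a -12.3 kcal/mol reaction energy in electronic energy between the separate, relaxed molecules of the two sides at M06-2X/def2-TZVP//B3LYP-D3(BJ)/def2-SVP in the gas phase. Then comes a -13.6 kcal/mol reaction energy in electronic energy between the separate, relaxed molecules of the two sides at PBE0-D3(BJ)/def2-SVP//B3LYP-D3(BJ)/def2-SVP in the gas phase. The remaining level closes the series with a -15.0 kcal/mol reaction energy in electronic energy between the separate, relaxed molecules of the two sides at ωB97X-D/6-311+G(d,p)//B3LYP-D3(BJ)/def2-SVP in the gas phase.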